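`CCC(=O)[N-:2][N+:9](C)=[CH2:7].COC[C:8]#[CH:5]>>CCC(=O)[N:2]1[N:9](C)[CH2:7][CH:5]=[C:8]1COC`

`CCC(=O)[N-:2][N+:9](C)=[CH2:7].CC[C:8]#[CH:5]>>CCC(=O)[N:2]1[N:9](C)[CH2:7][CH:5]=[C:8]1CC`

One class holds both reactions shown: taken from left to right as drawn, either one is a 1,3-dipolar cycloaddition of an azomethine imine to an alkyne.

Notes to self: the single change is the group on C8, a methoxymethyl group in the methoxymethyl member and an ethyl group in the ethyl member. The left-hand side of each reaction holds two molecules. One is common to both members: a propanoyl group sits on N2, N2 is bonded to N9, and N9 carries a methyl group and a double bond to the methylene carbon C7. N2 has the formal negative charge, N9 the formal positive one. The other molecule is a terminal alkyne, with C5 at the hydrogen-bearing end and C8 at the end with the varied group. The right-hand side is one neutral molecule with a five-membered ring. Going round the ring, its atoms are N2, N9, C7, C5 and C8. Two new bonds appear, C7-C5 and N2-C8. No bond breaks outright: C7-N9 drops to a single bond, C5-C8 drops to a double bond, and both formal charges are gone. The varied group sits on C8, itself an atom whose bonds change: on the left on the alkyne carbon, on the right on the ring carbon bonded to N2 and double-bonded to C5.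

Two reaction energies within 1.0 kcal/mol of each other are too close to call; otherwise the more negative one is named as the lower; for both members the reaction energy is taken between the separate, relaxed molecules of the two sides, right-hand side less left-hand side; what is compared throughout is the reaction energy at B3LYP-D3(BJ)/def2-SVP in the gas phase; the four numbers rest on the structures optimised at B3LYP-D3(BJ)/def2-SVP, on which the harmonic frequencies are computed at the same level; in the free energies the temperature is 298.15 K and each molecule is an ideal gas at 1 atm; where two molecules become one, the free motion of two is traded for vibration in one, and the entropy so lost puts the reaction energy in free energy above the electronic one.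

The reaction energies in electronic energy are -67.0 kcal/mol (the methoxymethyl member) and -65.5 kcal/mol (the ethyl member), so that the methoxymethyl member lies 1.5 kcal/mol lower.

In free energy, -48.9 kcal/mol is computed as the reaction energy of the methoxymethyl member, -45.6 kcal/mol as that of the ethyl member, so that the methoxymethyl member lies 3.3 kcal/mol lower.

The ethyl member's reaction energy less the methoxymethyl member's equals the energy of an exchange on paper, in which the ethyl member's reaction runs forwards and the methoxymethyl member's backwards.

On going from electronic energy to free energy the reaction energy of the methoxymethyl member shifts by +18.1 kcal/mol, the one of the ethyl member by +19.9 kcal/mol; the difference between the two changes by 1.8 kcal/mol, from +1.5 kcal/mol to +3.3 kcal/mol.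

From 257 reactions of this class 263 pairs were formed and counted: the median shift of a reaction energy is 18.0 kcal/mol in size, the median change of a difference 0.5 kcal/mol; eight in ten differences change by 1.0 kcal/mol or less; a lower member can be named in electronic energy in 197 pairs: in free energy the same member is lower in 194, the other in none, and the call is too close in 3; this pair was itself counted for the class.

If a pair is a new one of this class, the difference in free energy can be put equal to the one in electronic energy, a rule that is off by 1.0 kcal/mol or less eight times out of ten; in 194 of the 197 ranked pairs the lower member stays the same; a difference changes by 0.5 kcal/mol in the median, a reaction energy on its own shifts by 18.0 kcal/mol: at least twice as much; the accuracy of the harmonic treatment is not what these counts test.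

The rule, applied to this pair, misses by 1.8 kcal/mol, outside the 1.0 kcal/mol allowed; the ranking is the same both times: the methoxymethyl member lies lower in electronic energy and in free energy.

How often such an estimate holds was counted on some computed cases of the class; for further cases it may hold less often.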